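Let us start with what stands on the board, `CN(C)[C:2](=[CH2:8])[O:5][CH2:9]/[CH:4]=[CH:6]/Cl>>CN(C)[C:2]([CH2:8][C@@H:6](Cl)[CH:4]=[CH2:9])=[O:5]`. C2 carries three things: the dimethylamino group, the terminal methylene C8 through a double bond, and the oxygen O5. O5 is joined to the methylene C9, C9 to C4, and C4 is doubly bonded to C6, which bears the chlorine. Counting along the chain from C8 through C2, O5, C9 and C4 to C6 gives six atoms with a double bond at each end.

Now we read the product, `[CH2:9]=[CH:4][C@H:6](Cl)[CH2:8][C:2](=[O:5])N(C)C`. C8-C6 forms, and O5-C9 breaks. C2-O5 rises to a double bond, so the oxygen ends up as the carbonyl oxygen of a dimethylamide. C9-C4 rises to a double bond as well and becomes a terminal vinyl group. C8-C2 drops to a single bond, and C4-C6 drops to a single bond. C6 keeps its chlorine and becomes a stereocentre in the product.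

At the saddle point the reacting atoms form a ring of six atoms, and the optimised structure has it as a boat. The saddle point and the minima on both sides of it were optimised at B3LYP-D3(BJ)/def2-SVP in the gas phase; each other level is a single point on those geometries.

How high is the climb to that boat, and what does the amide give back? A word on conventions comes in here: energies are given in electronic energy at B3LYP-D3(BJ)/def2-SVP in the gas phase, unless something else is named, and a barrier is counted from the reactant at its lowest located minimum. For the geometry's own level we write down a barrier of 21.4 kcal/mol in electronic energy above the reactant at its lowest located minimum at B3LYP-D3(BJ)/def2-SVP in the gas phase. Beside it on the board goes a -34.1 kcal/mol reaction energy in electronic energy between the separate, relaxed molecules of the two sides at B3LYP-D3(BJ)/def2-SVP in the gas phase.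

What does the same functional give with the other basis set? The single points yield a barrier of 20.5 kcal/mol in electronic energy above the reactant at its lowest located minimum at B3LYP-D3(BJ)/6-31G(d)//B3LYP-D3(BJ)/def2-SVP in the gas phase, along with a -35.1 kcal/mol reaction energy in electronic energy between the separate, relaxed molecules of the two sides at B3LYP-D3(BJ)/6-31G(d)//B3LYP-D3(BJ)/def2-SVP in the gas phase. As for the shift, set against B3LYP-D3(BJ)/def2-SVP, B3LYP-D3(BJ)/6-31G(d)//B3LYP-D3(BJ)/def2-SVP moves the barrier, counted from the reactant at its lowest located minimum, by 0.9 kcal/mol, which counts as about the same, both in electronic energy in the gas phase.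

And what comes of keeping the basis set and changing the functional? Here we find a barrier of 24.3 kcal/mol in electronic energy above the reactant at its lowest located minimum at PBE0-D3(BJ)/def2-SVP//B3LYP-D3(BJ)/def2-SVP in the gas phase, and with it a -35.3 kcal/mol reaction energy in electronic energy between the separate, relaxed molecules of the two sides at PBE0-D3(BJ)/def2-SVP//B3LYP-D3(BJ)/def2-SVP in the gas phase. Set against B3LYP-D3(BJ)/def2-SVP, PBE0-D3(BJ)/def2-SVP//B3LYP-D3(BJ)/def2-SVP raises the barrier, counted from the reactant at its lowest located minimum, by 2.9 kcal/mol, both in electronic energy in the gas phase.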